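The bonds that have to be made and broken are named by the atom labels of the reaction as drawn: `CCC(=O)[C@H:3]1[CH2:8][C:5](=O)[O:9]1>>CCC(=O)[CH:3]=[O:9].O=[C:5]=[CH2:8]`. As drawn, from left to right, this step is a [2+2] cycloreversion of a beta-lactone to a ketene and a carbonyl compound.

The reactant is one molecule, a four-membered ring of three carbons and one oxygen, with a side chain on one ring carbon. Around the ring, C3 is bonded to C8 and to O9, C8 is bonded to C5, and C5 is bonded to O9. C3 is a stereocentre: beyond its two ring bonds it bears one hydrogen and a propanoyl group, and the ketone carbonyl of that group has no part in the bond changes. C8 is a methylene carbon with two hydrogens. C5 is the lactone carbonyl carbon, with a double bond to an oxygen that carries no label. O9 is the ring oxygen and bears nothing further.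

Two bonds of the ring break, C8-C3 and O9-C5, and these two share no atom. The other two ring bonds stay in place: C8-C5 rises to a double bond, and C3-O9 rises to a double bond. No bond forms between atoms that are unconnected in the reactant.

Two molecules stand on the right. In one, C3 is an aldehyde carbon, double-bonded to O9 and bearing its hydrogen and the propanoyl group; the two carbonyl groups are adjacent, and C3 is no stereocentre. In the other, the ketene, C5 carries double bonds to C8 and to its unlabelled oxygen, and C8 is a terminal methylene.

Counted from the reactant at its lowest located minimum; in this class one molecule passes through the saddle point; all at B3LYP-D3(BJ)/def2-SVP in the gas phase, the geometries and harmonic frequencies too. The energy that vibrations keep at absolute zero, the zero-point energy, differs between starting point and saddle point: that difference is added. The barrier goes from 53.8 kcal/mol in electronic energy to 50.6 kcal/mol with zero-point energy: by -3.2 kcal/mol. Over 166 counted reactions of the class: a median of -3.0 kcal/mol, -3.5 kcal/mol to -2.6 kcal/mol for four in five. For a further reaction of the class: its electronic barrier less 3.0 kcal/mol, margin 0.5 kcal/mol: enough in at least four of five counted reactions. Here: 53.8 kcal/mol less 3.0 kcal/mol leaves 50.8 kcal/mol, against 50.6 kcal/mol computed: 0.2 kcal/mol apart, inside the margin.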